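Which bonds have to be made and broken in the reaction `FC(F)(F)[C:5]#[N+:1][O-:2].CN(c1ccccc1)[C:8]#[N:4]>>CN(c1ccccc1)[c:8]1[o:2][n:1][c:5](C(F)(F)F)[n:4]1`, and what sits at the atoms that carry them?

The step drawn here, read from left to right, is a 1,3-dipolar cycloaddition of a nitrile oxide to a nitrile.

Two bonds form, C5-N4 and O2-C8, and as drawn no bond breaks. The nitrile oxide is `[O-:2][N+:1]#[C:5]C(F)(F)F`. In it, C5 is joined to N1 by a triple bond, N1 carries the formal positive charge, and O2, singly bonded to N1, carries the formal negative charge. The other substituent on C5 is the trifluoromethyl group. The nitrile is `CN([C:8]#[N:4])c1ccccc1`. In it, C8 is joined to N4 by a triple bond, and the other substituent on C8 is an amine nitrogen, which bears a methyl group and a phenyl ring. The reacting chain of the nitrile oxide has three atoms, C5, N1 and O2, and its two ends are C5 and O2. The reacting unit of the nitrile has two atoms, C8 and N4. C5 bonds to N4, and O2 bonds to C8. C5-N1 drops to a double bond, and N4-C8 drops to a double bond. N1 and O2 stay joined, by a single bond in both drawn structures. The product `CN(c1ccccc1)[c:8]1[n:4][c:5](C(F)(F)F)[n:1][o:2]1` holds a new five-membered oxadiazole ring and carries no formal charges. In that ring, C5 now bears the trifluoromethyl group and C8 bears the amine nitrogen with its methyl group and phenyl ring.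

The geometries come from B3LYP-D3(BJ)/def2-SVP; the barriers, electronic energies in the gas phase, count from the separated molecules. This step's barrier reads 8.1 kcal/mol at B3LYP-D3(BJ)/def2-SVP and 12.2 kcal/mol at ωB97M-V/def2-TZVP, a move by +4.1 kcal/mol. The class's own record, 63 steps computed alike: a median move of +3.8 kcal/mol, eight of ten from +3.1 kcal/mol to +4.5 kcal/mol: this step lies inside that span. For a next step of this class computed alike: add the class's median to the barrier at B3LYP-D3(BJ)/def2-SVP and allow for 0.7 kcal/mol: in eight of ten or more of these steps the sum lay that near the barrier at ωB97M-V/def2-TZVP. For this step the sum is 11.9 kcal/mol and the barrier at ωB97M-V/def2-TZVP 12.2 kcal/mol: 0.3 kcal/mol apart, within the allowance; taken as it is, the barrier at B3LYP-D3(BJ)/def2-SVP misses that at ωB97M-V/def2-TZVP by 4.1 kcal/mol; this step is one of the 63 steps counted.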